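Student: How high is the barrier for moving a methyl group from carbon to nitrogen in this hydrazone, and how well can one guess it from the drawing alone?

Let us begin with what the forecaster could see. It had the two drawn structures, the reactant `C[CH:6](/[CH:2]=[N:4]/N)[CH3:5]` and the product `C/[CH:6]=[CH:2]\[N:4](N)[CH3:5]`, the list of bonds that change, the level of theory and the medium. It had no number from the calculation at all.

Read the drawings yourself. In the reactant the methyl carbon C5 is bonded to C6, C6 is bonded to C2, and C2 is doubly bonded to N4, which carries the amino group. In the product C5 sits on N4. Between the two pictures C6-C5 breaks and C5-N4 forms. C6-C2 rises to a double bond, and C2-N4 drops to a single bond. The four reacting atoms C5, C6, C2 and N4 make up a ring of four atoms at the saddle point. The bonds to hydrogen are the same on both sides.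

Now the reasoning. The forecaster reasoned that a four-centre shift of a saturated alkyl group should be intrinsically difficult. It thought that the migrating methyl group could not invert or use a p-orbital effectively. The forecaster pictured C5 roughly equally placed between C6 and N4, with both partial bonds expected to be long and weak. In the forecaster's view the other methyl group on C6 and the amino group on N4 would give only limited help. The forecaster concluded that the barrier should be of the size of other alkyl shifts of this kind in simple unsaturated molecules. With both partial bonds expected to be stretched to a like degree, the forecaster judged that the transition state would be central. The forecaster argued that the forming bond to nitrogen should be the shorter of the two, because a normal carbon-nitrogen single bond was thought to be shorter than a carbon-carbon one.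

Next, the geometry of the saddle point. The calculation gives 2.20 Å for C5-N4 and 2.50 Å for C6-C5 at the transition state. To say how far each bond has come we need a measure: charges are IAO charges and bond orders are Wiberg bond orders in the IAO basis, at B3LYP-D3(BJ)/def2-SVP on the data set's geometries. By that measure the calculation gives C5-N4 with a bond order of 0.42 at the transition state and C6-C5 with a bond order of 0.39. On the share of each bond's change: C5-N4 has made 41% of its change in bond order, and C6-C5 has made 62% of its change in bond order. On the two at once: the two forming and breaking bonds have made 51% of their change in bond order on average.

Now the question of height arises, and with it a convention: what follows is electronic energy at B3LYP-D3/TZVP in the gas phase wherever nothing else is named, with each barrier counted from the reactant as the data set optimised it on its own. Bond orders and charges are ours, at B3LYP-D3(BJ)/def2-SVP on the geometries of the RGD1 data set; the energies are that set's own, at B3LYP-D3/TZVP; the set assigned the saddle point to this reaction with a trained classifier, and it reports no path followed from it at a DFT level. For the methyl shift the calculation gives a 93.1 kcal/mol barrier in electronic energy at B3LYP-D3/TZVP in the gas phase (above the reactant as the data set optimised it on its own). Between the two sides it gives a 17.0 kcal/mol reaction energy in electronic energy at B3LYP-D3/TZVP in the gas phase (between the molecules of the two sides, each as the data set optimised it on its own). For the way back it gives a reverse barrier in electronic energy at B3LYP-D3/TZVP in the gas phase (above the product as the data set optimised it on its own) that comes to 76.1 kcal/mol.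

That leaves the verdicts, item by item. On the height: the blind forecast of 70.0 kcal/mol for the barrier in electronic energy at B3LYP-D3/TZVP in the gas phase (above the reactant as the data set optimised it on its own) was 23.1 kcal/mol too low. On the forming bond: the blind forecast of 2.05 Å for C5-N4 at the transition state was 0.15 Å too short, which counts as a hit. On the breaking bond: the forecast of 2.15 Å for C6-C5 was 0.35 Å too short. On the character of the saddle point: the blind forecast that the transition state would be central holds: this is a central transition state.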